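Take a look at the two molecules on your board, `[CH:4](=[N:9]\c1ccoc1)/c1ccccc1` and `[CH:4](=[N:9]\c1ncco1)/c1ccccc1`. Both carry a phenyl ring on C4, and both have a double bond from C4 to N9. The ring on N9 is what you change: a 3-furyl group in one member, an oxazol-2-yl group in the other. In the oxazol-2-yl group the carbon bonded to N9 sits between the ring oxygen and the ring nitrogen; in the 3-furyl group that carbon has two ring carbons as neighbours. Each molecule meets ammonia borane, `[BH3-:6][NH3+:3]`. What has to happen? H6 leaves B6 for C4, and H3 leaves N3 for N9. The bonds H6-C4 and H3-N9 form, B6-H6 and H3-N3 break, and C4-N9 drops to a single bond. Where does the change sit, then? Directly on N9, one of the two atoms that receive a hydrogen.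

What would you predict from the structures alone? The forecaster reasoned that the hydride reaching C4 would be the demanding event. It reasoned that a more electron-poor carbon-nitrogen double bond would ease that arrival. The forecaster expected the 3-furyl ring to push density into N9 and make C4 a poorer hydride acceptor. It argued that the oxazol-2-yl ring would pull the N9 lone pair into the ring and make the double bond more electrophilic. The ring nitrogen might also offer a stabilising contact near the incoming proton. The forecaster concluded that the oxazol-2-yl member would have the lower barrier, and it guessed a figure for the gap.

Unless something else is named, an energy here is an electronic energy at ωB97M-V/def2-TZVP on geometries from B3LYP-D3(BJ)/def2-SVP in the gas phase, and a barrier is counted from the separated molecules. The blind forecast that the oxazol-2-yl member would have the lower barrier holds: the barrier in electronic energy above the separated molecules at ωB97M-V/def2-TZVP//B3LYP-D3(BJ)/def2-SVP in the gas phase for the 3-furyl member, 11.1 kcal/mol, is higher than that for the oxazol-2-yl member, 8.6 kcal/mol. In the calculation, the barrier in electronic energy above the separated molecules at ωB97M-V/def2-TZVP//B3LYP-D3(BJ)/def2-SVP in the gas phase of the 3-furyl member lies 2.5 kcal/mol above that of the oxazol-2-yl member. The blind forecast of 2.0 kcal/mol for the gap by which the oxazol-2-yl member would lie below the other, both barriers taken in electronic energy above the separated molecules at ωB97M-V/def2-TZVP//B3LYP-D3(BJ)/def2-SVP in the gas phase, came out 0.5 kcal/mol too small, which counts as a hit.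

Now walk to the transition states, and keep your eye on the two hydrogens in transit. The charges are IAO charges and the bond orders are of Wiberg's kind, in the IAO basis, at B3LYP-D3(BJ)/def2-SVP. The group stands on N9. The bond to ask about next is H3-N9. H3-N9 at the transition state of the 3-furyl member, 1.37 Å, is shorter than that bond at the transition state of the oxazol-2-yl member, 1.47 Å. What about the bond that H3 is leaving? H3-N3 at the transition state of the 3-furyl member, 1.22 Å, is longer than that bond at the transition state of the oxazol-2-yl member, 1.15 Å. Within each member, the two bonds around H3 compare like this: at the transition state of the 3-furyl member, H3-N3 and H3-N9 are about equally far along, and H3-N3 and H3-N9 are about equally far along at the transition state of the oxazol-2-yl member.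

Now turn to H6, passing from B6 to C4. The two members are about the same in the H6-C4 distance, the B6-H6 distance, the charge on H3, the charge on N3, the charge on B6, the charge on H6, the charge on C4 and the charge on N9, all at the transition state. For the two bonds around H6, at the transition state of the 3-furyl member, B6-H6 and H6-C4 are about equally far along, and at the transition state of the oxazol-2-yl member, B6-H6 and H6-C4 are about equally far along. Across its two hydrogens, the oxazol-2-yl member gives one further comparison: at the transition state of the oxazol-2-yl member, H3-N3 is less advanced than B6-H6. Where does each saddle point stand along its path? The transition state of the 3-furyl member is central, and the transition state of the oxazol-2-yl member is early. And where does each step end? The reaction energy in electronic energy between the separate, relaxed molecules of the two sides at ωB97M-V/def2-TZVP//B3LYP-D3(BJ)/def2-SVP in the gas phase for the oxazol-2-yl member, -29.8 kcal/mol, is lower than that for the 3-furyl member, -27.1 kcal/mol.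

Does the H3-N9 distance at the transition state go along with the barrier here?

In this pair the lower barrier in electronic energy above the separated molecules at ωB97M-V/def2-TZVP//B3LYP-D3(BJ)/def2-SVP in the gas phase goes with the longer H3-N9 distance at the transition state.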